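`C[C:1]1=[CH:6][C@H:9]2[C:2](=O)[O:8][C@@H:3]1[CH:11]=[C:10]2C1CC1>>C[c:1]1[cH:6][cH:9][c:10](C2CC2)[cH:11][cH:3]1.O=[C:2]=[O:8]`

`C[C:1]1=[CH:6][C@H:9]2[C:2](=O)[O:8][C@@H:3]1[CH:11]=[C:10]2C(F)(F)F>>C[c:1]1[cH:6][cH:9][c:10](C(F)(F)F)[cH:11][cH:3]1.O=[C:2]=[O:8]`

The two reactions shown share their class: either one, taken from left to right as drawn, is a retro-Diels-Alder loss of carbon dioxide from the bicyclic adduct of a 2-pyrone and an alkyne.

The cyclopropyl member and the trifluoromethyl member have the same core on the left-hand side: one bicyclic molecule with the bridgeheads C9 and C3. Three bridges join these two atoms: C6 and C1, doubly bonded, with a methyl group on C1; C10 and C11, doubly bonded; and C2 and O8, an ester bridge with a carbonyl oxygen on C2. The right-hand side of each reaction holds two molecules: carbon dioxide, made up of C2, O8 and the carbonyl oxygen, and a benzene ring of C1, C6, C9, C10, C11 and C3. Two bonds break, C9-C2 and C3-O8. O8-C2 rises to a double bond. The bonds C9-C6, C9-C10, C1-C3 and C3-C11, single on the left-hand side, gain double-bond character; C6-C1 and C10-C11, double on the left-hand side, become bonds of the benzene ring. The one group that is changed sits on C10: a cyclopropyl group in the cyclopropyl member, a trifluoromethyl group in the trifluoromethyl member. On the left-hand side C10 is a doubly bonded bridge atom next to the bridgehead C9, whose bond to C2 breaks. On the right-hand side the group stands on the ring atom C10, para to C1.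

Both reaction energies are defined alike: the difference between the separate, relaxed molecules of the two sides, with the left-hand side subtracted; neither the kind of energy nor the level changes: each number is an electronic reaction energy at B3LYP-D3(BJ)/def2-SVP; a difference of 1.0 kcal/mol or less is too close to call; above that, the lower reaction energy is the more negative or less positive one; in the solvent model no structure is relaxed again: reactants and products stand as optimised in the gas phase.

The cyclopropyl member's reaction energy in the gas phase amounts to -43.5 kcal/mol, the trifluoromethyl member's to -47.0 kcal/mol; the trifluoromethyl member's reaction energy is the lower of the two, by 3.5 kcal/mol.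

Taken in a conductor-like polarizable continuum model of toluene, the reaction energy is -41.8 kcal/mol in the cyclopropyl member's case and -45.3 kcal/mol in the trifluoromethyl member's; the two differ by 3.5 kcal/mol, with the trifluoromethyl member the lower.

The difference, the trifluoromethyl member's reaction energy less the cyclopropyl member's, is itself a reaction energy: that of a formal exchange, the trifluoromethyl member's reaction run forwards and the cyclopropyl member's run backwards.

Putting the conductor-like model of toluene in place of the gas phase shifts the cyclopropyl member's reaction energy by +1.7 kcal/mol and the trifluoromethyl member's by +1.7 kcal/mol; the difference is -3.5 kcal/mol both times: unchanged to the tenth.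

For 326 pairs from 245 reactions of the class, this change of medium shifts a reaction energy by 1.6 kcal/mol and the difference within a pair by 0.1 kcal/mol, median sizes; in eight pairs out of ten the difference changes by at most 0.3 kcal/mol; a lower member can be named in the gas phase in 247 pairs: in the conductor-like model of toluene the same member is lower in 239, the other in none, and the call is too close in 8; this pair is part of that count.

Given a further pair from this class, carry the difference in the gas phase over unchanged; eight times out of ten the difference in the conductor-like model of toluene lies within 0.3 kcal/mol of that; in 239 of the 247 ranked pairs the lower member stays the same; the 0.1 kcal/mol of a difference compares with 1.6 kcal/mol for a reaction energy on its own: at least double; the counts compare one setting with the other and give no verdict on the continuum model.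

The rule holds exactly here: the difference is the same to the tenth at both settings; the trifluoromethyl member stays the lower member, in the gas phase and in the conductor-like model of toluene.

How often such an estimate holds was counted on some computed cases of the class; for further cases it may hold less often.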